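In `C[C@H:8]1[O:4][C:6](=O)[CH2:9][CH:5]=[C:1]1c1cccc(C#N)c1>>C/[CH:8]=[C:1](\c1cccc(C#N)c1)[CH:5]=[CH2:9].O=[C:6]=[O:4]`, C8 carries a methyl group and one hydrogen, and C1 carries a phenyl ring with a cyano group in the meta position. The step drawn here, read from left to right, is a retro-hetero-Diels-Alder loss of carbon dioxide from a 3,6-dihydro-2-pyranone to a diene.

Next to C1 stands C5, which bears one hydrogen, and next to C5 stands C9, a methylene group with two hydrogens. C6 is the carbonyl carbon of the ester group, and O4 is the ester oxygen that ties C6 to C8. C8 is drawn as a stereocentre. Going round the reactant, the ring runs C8, O4, C6, C9, C5, C1 and back to C8, six atoms in all, with one carbon-carbon double bond in it, between C5 and C1. The carbonyl oxygen on C6 stands outside the ring and stays on C6 in the product.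

Two ring bonds break, C9-C6 and C8-O4, one on each side of the ester unit. That takes C6 and O4 out of the ring. O4-C6 rises to a double bond, and C6 now bears two oxygens and nothing else: this fragment is carbon dioxide. The other four ring carbons, C8, C1, C5 and C9, make up an open chain. C1-C8 and C9-C5 each rise to a double bond, and C5-C1 drops to a single bond between them. The new diene ends in a methylene group at C9 and in an alkene carbon at C8 that bears the methyl group and one hydrogen, with the aryl ring on the inner carbon C1. No bond of the aryl ring, the cyano group or the methyl group changes.

Counted from the reactant at its lowest located minimum: electronic energies, gas phase, geometries from B3LYP-D3(BJ)/def2-SVP throughout. Between B3LYP-D3(BJ)/def2-SVP and B3LYP-D3(BJ)/def2-TZVP this step's barrier moves by -3.1 kcal/mol: from 37.1 kcal/mol to 34.0 kcal/mol. The class's own record, 476 steps computed alike: a median move of -2.9 kcal/mol, eight of ten from -3.5 kcal/mol to -2.3 kcal/mol: this step lies inside that span. The barrier at B3LYP-D3(BJ)/def2-SVP with the class's median added came within 0.6 kcal/mol of the barrier at B3LYP-D3(BJ)/def2-TZVP in eight of ten or more of these steps: allow for as much on a next step of the class. Tried on this step: 34.2 kcal/mol expected, 34.0 kcal/mol found at B3LYP-D3(BJ)/def2-TZVP: off by 0.2 kcal/mol, inside the allowance.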